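Exam question: what barrier does the step `C[C@@H:5]1[C:4](Cl)=[CH:2][CH2:6][S:3]1(=O)=O>>C/[CH:5]=[C:4](/Cl)[CH:2]=[CH2:6].O=[S:3]=O` have, and how far does that number differ from level to level?

The bonds C5-S3 and C6-S3 have to break, both of them at S3. C5-C4 rises to a double bond and C2-C6 rises to a double bond, while C4-C2 drops to a single bond. In the reactant `C[C@@H:5]1[C:4](Cl)=[CH:2][CH2:6][S:3]1(=O)=O` these atoms make up a five-membered ring: S3, C5, C4, C2 and C6. C5 carries the methyl group, C4 carries the chlorine, S3 carries two oxygens, and C6 is a methylene group. Breaking both bonds at S3 frees that atom with its two oxygens as `O=S=O`, and the four ring carbons stay joined as a chain, the diene `[CH2:6]=[CH:2]/[C:4](Cl)=[CH:5]\C`, with the methyl group on C5 and the chlorine on C4. As drawn, from left to right, this step is a cheletropic loss of sulfur dioxide from a 3-sulfolene to a diene.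

The saddle point and the minima on both sides were optimised at B3LYP-D3(BJ)/def2-SVP in gas phase, and every other level here is a single point on those geometries. What does the dispersion term do to the barrier of this one saddle point? What does a change of functional do, and then a change of basis set? How high is the barrier at each level?

What follows is electronic energy at B3LYP-D3(BJ)/def2-SVP in the gas phase wherever nothing else is named, with each barrier counted from the reactant at its lowest located minimum. The shifts come ahead of the barriers, starting from the dispersion term. At B3LYP-D3(BJ)/def2-SVP, in electronic energy, the D3(BJ) dispersion term moves the barrier, counted from the reactant at its lowest located minimum, by 0.2 kcal/mol, which counts as about the same. One functional comes after the other, then one basis set after the other. With the functional changed and the basis set kept, in electronic energy in the gas phase, the change from B3LYP-D3(BJ)/def2-SVP to ωB97X-D/def2-SVP//B3LYP-D3(BJ)/def2-SVP raises the barrier, counted from the reactant at its lowest located minimum, by 9.2 kcal/mol. With the basis set changed as well, in electronic energy in the gas phase, the change from B3LYP-D3(BJ)/def2-SVP to ωB97X-D/def2-TZVP//B3LYP-D3(BJ)/def2-SVP raises the barrier, counted from the reactant at its lowest located minimum, by 14.5 kcal/mol.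

That leaves the barriers themselves, in the same order of levels. The barrier in electronic energy above the reactant at its lowest located minimum in the gas phase, always with the saddle point and the minima on both sides as optimised at B3LYP-D3(BJ)/def2-SVP, comes to 23.5 kcal/mol at B3LYP-D3(BJ)/def2-SVP, 23.4 kcal/mol at B3LYP/def2-SVP, 32.8 kcal/mol at ωB97X-D/def2-SVP and 38.0 kcal/mol at ωB97X-D/def2-TZVP.

The two sides of the reaction remain, with the reactant on one side and the diene and sulfur dioxide on the other. For these the calculation finds an 8.1 kcal/mol reaction energy in electronic energy between the separate, relaxed molecules of the two sides at B3LYP-D3(BJ)/def2-SVP in the gas phase. Next in the same order stands a 0.2 kcal/mol reaction energy in electronic energy between the separate, relaxed molecules of the two sides at B3LYP/def2-SVP//B3LYP-D3(BJ)/def2-SVP in the gas phase. Then comes a 12.1 kcal/mol reaction energy in electronic energy between the separate, relaxed molecules of the two sides at ωB97X-D/def2-SVP//B3LYP-D3(BJ)/def2-SVP in the gas phase. The final entry is a 16.6 kcal/mol reaction energy in electronic energy between the separate, relaxed molecules of the two sides at ωB97X-D/def2-TZVP//B3LYP-D3(BJ)/def2-SVP in the gas phase.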